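The groups on the reacting atoms can be read straight off the reaction as drawn: `CC[N+:9](=[CH2:4])[O-:7].CCN(C)[C:5]#[N:1]>>CCN(C)[C:5]1=[N:1][CH2:4][N:9](CC)[O:7]1`. As drawn, from left to right, this step is a 1,3-dipolar cycloaddition of a nitrone to a nitrile.

The nitrone is `CC[N+:9](=[CH2:4])[O-:7]`. Its nitrogen N9 carries an ethyl group and a formal positive charge. N9 is double-bonded to C4, a methylene end with two hydrogens and no other substituent. N9 is also singly bonded to O7, which carries a formal negative charge and nothing else. The atoms C4, N9 and O7 make a chain of three, with the ethyl group on the middle atom and nothing but hydrogen on the carbon end.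

The nitrile is `CCN(C)[C:5]#[N:1]`. Its carbon C5 is triple-bonded to N1 and singly bonded to an amine nitrogen, and that amine nitrogen carries one methyl group and one ethyl group. N1 has no substituent at all. The amine nitrogen stands next to the reacting carbon, and none of its own bonds change in this step.

Two bonds form. C4-N1 joins the methylene end of the nitrone to the nitrile nitrogen, and O7-C5 joins the nitrone oxygen to the nitrile carbon. C4-N9 drops to a single bond, and N1-C5 drops to a double bond.

The product is `CCN(C)[C:5]1=[N:1][CH2:4][N:9](CC)[O:7]1`, and what is new in it is a ring of five atoms, running C5, N1, C4, N9, O7. C4 now bears N1 and N9, O7 bears N9 and C5, and C5 bears the amine group and a double bond to N1.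

Gas phase, electronic energies, barriers from the separated molecules; the geometries come from B3LYP-D3(BJ)/def2-SVP. Between B3LYP-D3(BJ)/def2-SVP and B3LYP-D3(BJ)/def2-TZVP this step's barrier moves by +5.4 kcal/mol: from 5.8 kcal/mol to 11.2 kcal/mol. For that change the class's median is +4.9 kcal/mol over 49 steps computed alike; eight of ten lie between +4.1 kcal/mol and +5.5 kcal/mol; this step lies inside that span. In eight of ten or more of these steps the class's median, added to the barrier at B3LYP-D3(BJ)/def2-SVP, gave the barrier at B3LYP-D3(BJ)/def2-TZVP to within 0.8 kcal/mol: on a next step of the class computed alike allow for that much. On this step itself 5.8 kcal/mol with the median added gives 10.7 kcal/mol, 0.5 kcal/mol from the 11.2 kcal/mol at B3LYP-D3(BJ)/def2-TZVP: within that allowance; with nothing added the two barriers lie 5.4 kcal/mol apart; this step is one of the 49 steps counted.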